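`C/[CH:8]=[C:9](\C)N[NH:7][CH:3]=O`

The formyl carbon C3 sits on N7, and C8 and C9, the two ends of the carbon-carbon double bond, each carry a methyl group: `C/[CH:8]=[C:9](\C)N[NH:7][CH:3]=O>>C[CH:8]([CH:3]=O)[C:9]1(C)N[NH:7]1`. The steps of one class all share one pattern of changing bonds between the same elements; in this step a carbon-carbon bond forms, a carbon-nitrogen bond forms, a carbon-nitrogen bond breaks and a carbon-carbon double bond becomes a single bond; the members are steps that start from one molecule, taken from two public data sets and computed anew. The class takes in which changing bonds share an atom and leaves out all else in a structure; in size the members go up to 10 non-hydrogen atoms. The reactant is an open chain in which two linked nitrogens join the alkene to the formyl group. C9 bears the unlabelled nitrogen, which carries one hydrogen and is bonded to N7. N7 carries one hydrogen and C3, and C3 carries its hydrogen and the carbonyl oxygen. C8 bears one hydrogen beside its methyl group. In the step the formyl group moves from nitrogen to carbon: N7-C3 breaks and C3-C8 forms. N7 takes up a new partner at the other end of the alkene: N7-C9 forms, and C9-C8 drops to a single bond. At the saddle point, C3, C8, C9 and N7 make up a ring of four atoms. The product holds a new ring of three atoms, made of C9, N7 and the unlabelled nitrogen, a diaziridine whose C9 also bears the methyl group and C8. C8 now bears the formyl group beside its methyl group and hydrogen. Both barriers are electronic energies in the gas phase, counted from the minimum at the reactant end of the path, on geometries from B3LYP-D3(BJ)/def2-SVP. From B3LYP/def2-SVP to B3LYP-D3(BJ)/def2-SVP this step's barrier goes from 71.9 kcal/mol to 70.8 kcal/mol: by -1.1 kcal/mol. Eight of ten of the 182 steps of its class computed alike show a move between -1.8 kcal/mol and +0.2 kcal/mol, with a median of -0.7 kcal/mol: this step lies inside that span. A median move of -0.7 kcal/mol is less than the scatter around it: the allowance counts for more than the median; for a next step computed alike expect the barrier at B3LYP-D3(BJ)/def2-SVP within 1.1 kcal/mol of its barrier at B3LYP/def2-SVP plus the class's median: eight of ten or more of the counted steps lay inside. With nothing added this step's barriers at B3LYP/def2-SVP and at B3LYP-D3(BJ)/def2-SVP lie 1.1 kcal/mol apart; the sum with the median, 71.2 kcal/mol, is 0.4 kcal/mol off, within the allowance. This step belongs to the 182 steps counted.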